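`C[N:8]=[N+:9]=[N-:3].C1COC(C[C:4]#[CH:2])O1>>C[n:8]1[n:9][n:3][cH:2][c:4]1CC1OCCO1`

`C=C[N:8]=[N+:9]=[N-:3].C1COC(C[C:4]#[CH:2])O1>>C=C[n:8]1[n:9][n:3][cH:2][c:4]1CC1OCCO1`

The pair shown is made of two reactions of a single class: each time, from left to right as drawn, a 1,3-dipolar cycloaddition of an azide to an alkyne.

Common to the methyl member and the vinyl member is the alkyne `[CH:2]#[C:4]CC1OCCO1`: C2 is its terminal carbon, carrying a hydrogen, and C4 is triple-bonded to C2 and carries a methylene linked to a five-membered ring with two oxygens. The other molecule on the left-hand side is an azide, a chain of three nitrogens, N8, N9 and N3, with N9 formally positive and N3 formally negative. On the right-hand side of each reaction stands one molecule: `C[n:8]1[n:9][n:3][cH:2][c:4]1CC1OCCO1` for the methyl member, `C=C[n:8]1[n:9][n:3][cH:2][c:4]1CC1OCCO1` for the vinyl member. Its new five-membered ring runs N8, N9, N3, C2, C4. Two bonds form, N8-C4 and N3-C2, the same pair in both reactions. Nothing between the labelled atoms is gone: N8-N9, N9-N3 and C4-C2 stand on both sides, with C4-C2 no longer triple on the right. The one change from member to member is the group on N8: methyl in the methyl member, vinyl in the vinyl member. On both sides that group sits directly on N8, an atom whose bonds change: at the end of the azide chain on the left, on a ring nitrogen bonded to C4 on the right.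

A difference of 1.0 kcal/mol or less is too close to call; above that, the lower reaction energy is the more negative or less positive one; gas phase and electronic energy are common to the four reaction energies; reactants and products keep the structures optimised at B3LYP-D3(BJ)/def2-SVP, at whichever level their energy is computed; one definition serves both members: right-hand side less left-hand side, taken between the separate, relaxed molecules of the two sides.

Taken at B3LYP-D3(BJ)/def2-SVP, the reaction energy is -79.3 kcal/mol in the methyl member's case and -75.0 kcal/mol in the vinyl member's: the methyl member is lower in reaction energy by 4.3 kcal/mol.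

At B3LYP-D3(BJ)/def2-TZVP, -70.1 kcal/mol is computed as the reaction energy of the methyl member, -66.5 kcal/mol as that of the vinyl member; the difference comes to 3.6 kcal/mol, and the lower value belongs to the methyl member.

On paper, the vinyl member's reaction forwards and the methyl member's backwards add up to an exchange, whose energy is the vinyl member's reaction energy less the methyl member's.

On going from B3LYP-D3(BJ)/def2-SVP to B3LYP-D3(BJ)/def2-TZVP the reaction energy of the methyl member shifts by +9.2 kcal/mol, the one of the vinyl member by +8.5 kcal/mol; that takes the difference from +4.3 kcal/mol to +3.6 kcal/mol: a change of 0.7 kcal/mol.

In this class, where 697 pairs of 504 reactions are counted, this change of level shifts a reaction energy by 8.3 kcal/mol and the difference within a pair by 0.5 kcal/mol, median sizes; in eight pairs out of ten the difference changes by at most 0.9 kcal/mol; for the 438 pairs that can be ranked at B3LYP-D3(BJ)/def2-SVP, the ranking at B3LYP-D3(BJ)/def2-TZVP is the same in 390, reversed in none and too close to call in 48; this pair is one of the pairs counted for the class.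

In the case of one more pair from this class, the difference at B3LYP-D3(BJ)/def2-SVP serves as the estimate at B3LYP-D3(BJ)/def2-TZVP, to within 0.9 kcal/mol eight times out of ten; of the 438 ranked pairs the ranking survives in 390; for a single reaction energy the median shift is 8.3 kcal/mol: at least twice a difference's 0.5 kcal/mol; the 0.9 kcal/mol reflects how the differences scatter, not how accurate either level is.

This pair's own difference changes by 0.7 kcal/mol between the two settings, within the rule's 0.9 kcal/mol; the methyl member stays the lower member, at B3LYP-D3(BJ)/def2-SVP and at B3LYP-D3(BJ)/def2-TZVP.

How often such an estimate holds was counted on some computed cases of the class; for further cases it may hold less often.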